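Groups on the reacting atoms first, read off the drawing: `O=C1CC[N+:1](=[CH2:5])[N-:2]1.C=CC[CH:6]=[CH2:9]>>C=CC[C@@H:6]1[N:2]2C(=O)CC[N:1]2[CH2:5][CH2:9]1`. The step drawn here, read from left to right, is a 1,3-dipolar cycloaddition of an azomethine imine to an alkene. In `[CH2:5]=[N+:1]1CCC(=O)[N-:2]1` N1 and N2 are neighbours in a five-membered ring. N1 carries the positive formal charge and an exocyclic double bond to the methylene carbon C5, and two ring methylene groups link N1 to the carbonyl carbon. N2 carries the negative formal charge and is bonded directly to that carbonyl carbon. In `C=CC[CH:6]=[CH2:9]` the reacting double bond joins C6 and the terminal methylene carbon C9, and C6 bears the allyl group. Two bonds form: C5-C9 and N2-C6. C5-N1 drops to a single bond, and C9-C6 drops to a single bond. In `C=CC[C@H:6]1[CH2:9][CH2:5][N:1]2CCC(=O)[N:2]12` a new five-membered ring holds N1, N2, C6, C9 and C5, and it shares the bond between the two nitrogens with the original ring. Both nitrogens are neutral as drawn there, and C6 is a ring carbon bonded to N2, C9, one hydrogen and the allyl group. The zero of every barrier is the separated molecules; every barrier here is an electronic energy at B3LYP-D3(BJ)/def2-SVP; no structure was relaxed in a solvent model: each such model acts on the gas-phase geometries as they are. This step's barrier stands at 7.9 kcal/mol in a conductor-like polarizable continuum model of acetonitrile and at 7.3 kcal/mol in the SMD (solvation model based on density) continuum model of acetonitrile: the change of model shifts the barrier by -0.6 kcal/mol. Taking the 247 counted steps of the class together, the median of the shifts is -0.7 kcal/mol, and -1.2 kcal/mol to -0.4 kcal/mol is the span of eight in ten; this step, itself counted, lies within that span. When a further step of the class is taken up, its barrier in the conductor-like model of acetonitrile less 0.7 kcal/mol stands for the one in the SMD model of acetonitrile; the margin that goes with the estimate is 0.5 kcal/mol (so far does the span reach from its median); the margin takes up the spread of the shift: how near a continuum model comes to a real solvent is another matter; more than half of the median shift is margin here (0.5 kcal/mol of 0.7 kcal/mol): the direction carries to a further step, the size much less so. Taking this step as the case, 7.9 kcal/mol less 0.7 kcal/mol is 7.2 kcal/mol; in the SMD model of acetonitrile the calculation finds 7.3 kcal/mol, a distance of 0.1 kcal/mol, inside the margin; the barrier in the conductor-like model of acetonitrile, left as it is, lies 0.6 kcal/mol from the value computed in the SMD model of acetonitrile. The transition state computed for this step is the endo one; the exo one lies lower in energy.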